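Read off the drawing, `C1CC([C:7]#[N+:9][N-:8][CH:2]=[CH2:3])C1>>C1CC([C:7]2=[N:9][N:8]=[CH:2][CH2:3]2)C1` has a cyclobutyl group on C7 and a vinyl group on N8. As drawn, from left to right, this step is a 1,5-electrocyclisation of an N-vinyl nitrile imine.

The cyclobutyl group is joined to C7 through one of its four ring carbons, and its ring is drawn unchanged on both sides of the arrow. C7 bears no hydrogen. It is bonded to that group and, by a triple bond, to N9. N9 bears a formal positive charge and N8 a formal negative charge, and neither nitrogen bears a hydrogen. C7, N9 and N8 make up the nitrile imine unit. The vinyl group on N8 consists of C2, which bears one hydrogen, and C3, the methylene end, which bears two; a double bond joins them. Counted along the chain, the reacting atoms run C7, N9, N8, C2, C3, with C7 and C3 at the two ends and no bond between them in the reactant.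

One bond forms: C7-C3, which joins the two ends of the chain. C7-N9 drops from a triple to a double bond. N8-C2 rises to a double bond, and C2-C3 drops to a single bond. N8-N9 is drawn as a single bond on both sides of the arrow. No bond of the chain breaks, and every hydrogen stays on the carbon that bears it in the reactant. The formal charges on N9 and N8 are absent from the product as drawn.

The product carries a new five-membered ring. Its members are C7, N9, N8, C2 and C3, and C7 now bears the cyclobutyl group beside its new bond to the methylene carbon C3.

B3LYP-D3(BJ)/def2-SVP, gas phase, for energies, geometries and harmonic frequencies alike; in this class one molecule passes through the saddle point, and both barriers count from the reactant at its lowest located minimum. Zero-point energy is what a molecule's vibrations keep at absolute zero; a barrier takes in its change from starting point to saddle point. 17.7 kcal/mol in electronic energy, 17.0 kcal/mol with zero-point energy: a correction of -0.7 kcal/mol. Four in five of 99 counted reactions of the class show a correction from -0.8 kcal/mol to -0.5 kcal/mol, median -0.7 kcal/mol. For a further reaction of the class: its electronic barrier less 0.7 kcal/mol, margin 0.2 kcal/mol: enough in at least four of five counted reactions. For this reaction the median correction gives 17.0 kcal/mol, the computed barrier 17.0 kcal/mol: a gap of 0.0 kcal/mol, inside the margin.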